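`C/[N+:9]([O-:3])=[CH:2]/c1cccc(Cl)c1.CS[C:4]#[CH:1]`

How high is the barrier of this step, and how far does that number differ from one level of theory to another?

Let us begin with the ring of five reacting atoms at the saddle point, C2, N9, O3, C1 and C4, and with the reaction itself: `C/[N+:9]([O-:3])=[CH:2]/c1cccc(Cl)c1.CS[C:4]#[CH:1]>>CS[C:4]1=[CH:1][O:3][N:9](C)[C@H:2]1c1cccc(Cl)c1`. As drawn, from left to right, this step is a 1,3-dipolar cycloaddition of a nitrone to an alkyne.

Read the left side slowly. In the nitrone, N9 bears a methyl group, carries the positive formal charge, is double-bonded to C2 and holds O3, which carries the negative formal charge. C2 bears the chlorophenyl group. In the alkyne, C4 bears the methylthio group and is triple-bonded to C1, which bears a hydrogen. Now read the right side. Two bonds form: C2-C4 and O3-C1. C2-N9 drops to a single bond, and C4-C1 drops to a double bond.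

The saddle point and the minima on both sides were optimised at B3LYP-D3(BJ)/def2-SVP, and every other level here is a single point on those geometries. Three questions stay open. How high does the saddle point stand above the separated molecules? How much energy does the whole step release? And how far does each of those numbers differ at the other levels?

Unless something else is named, barriers are counted from the separated molecules and given in electronic energy, in the gas phase, at B3LYP-D3(BJ)/def2-SVP.

For the saddle point, the calculation finds a barrier that comes to 8.0 kcal/mol above the separated molecules, in electronic energy at B3LYP-D3(BJ)/def2-SVP in the gas phase. The whole step comes out with a -47.0 kcal/mol reaction energy between the separate, relaxed molecules of the two sides, in electronic energy at B3LYP-D3(BJ)/def2-SVP in the gas phase.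

Now take the level that keeps the functional and swaps the basis set. In that single point, the step has a barrier that comes to 7.3 kcal/mol above the separated molecules, in electronic energy at B3LYP-D3(BJ)/6-31G(d)//B3LYP-D3(BJ)/def2-SVP in the gas phase. The whole step there carries a -49.3 kcal/mol reaction energy between the separate, relaxed molecules of the two sides, in electronic energy at B3LYP-D3(BJ)/6-31G(d)//B3LYP-D3(BJ)/def2-SVP in the gas phase. In electronic energy in the gas phase, the change from B3LYP-D3(BJ)/def2-SVP to B3LYP-D3(BJ)/6-31G(d)//B3LYP-D3(BJ)/def2-SVP moves the barrier, counted from the separated molecules, by 0.7 kcal/mol: the two values count as about the same.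

Next comes the level with another functional and another basis set, again a single point. Here the calculation assigns the step a barrier that comes to 12.2 kcal/mol above the separated molecules, in electronic energy at M06-2X/6-311+G(d,p)//B3LYP-D3(BJ)/def2-SVP in the gas phase. The whole step here carries a -48.0 kcal/mol reaction energy between the separate, relaxed molecules of the two sides, in electronic energy at M06-2X/6-311+G(d,p)//B3LYP-D3(BJ)/def2-SVP in the gas phase. In electronic energy in the gas phase, the change from B3LYP-D3(BJ)/def2-SVP to M06-2X/6-311+G(d,p)//B3LYP-D3(BJ)/def2-SVP raises the barrier, counted from the separated molecules, by 4.2 kcal/mol.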